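`CC(=O)[CH:1]=[N+:6]=[N-:8].CS(=O)(=O)[C:4](C)=[CH2:5]`

The ring in which the bonds change has five members: C1, N6 and N8 of one partner, C5 and C4 of the other. The first partner is `CC(=O)[CH:1]=[N+:6]=[N-:8]`, in which C1 bears an acetyl group and a hydrogen and is drawn with a double bond to N6, which carries the formal positive charge; N8, the terminal nitrogen, carries the formal negative charge. The second partner is `CS(=O)(=O)[C:4](C)=[CH2:5]`. Its C4 bears a methyl group and a methylsulfonyl group, and its C5 is an unsubstituted methylene end. The product is `CC(=O)[C@H:1]1[N:6]=[N:8][CH2:5][C@:4]1(C)S(C)(=O)=O`, a ring of five atoms as drawn, with the acetyl-bearing carbon next to the carbon that holds the methyl and methylsulfonyl groups.

Reading the two sides against each other gives the list of changes. C1-C4 forms. N8-C5 forms. C1-N6 drops to a single bond, and C4-C5 drops to a single bond. The link between the two nitrogen atoms is drawn double on both sides, and the drawing says nothing further about it. At the transition state the carbonyl of the acetyl group is s-cis to the reacting C1-N6 double bond.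

The drawings leave several things open. How high does the energy stand at the reactant end of the stretch in which the bonds change, and how long are the two new contacts there? Where in that stretch does the transition state lie? How high is the barrier? Does the path pass through one stage or several? And where does each of the two new bonds reach the midpoint of its change?

Two conventions are needed for what comes next. Throughout, by bond order is meant the Wiberg bond order in the IAO basis. In addition, energies are given in electronic energy at B3LYP-D3(BJ)/def2-SVP in the gas phase, unless something else is named, and a barrier is counted from the complex of the two partners.

The path is taken from the reactant end, and the things to look at are the two contacts across the gap between the partners, from the acetyl-bearing carbon to the substituted alkene carbon and from the terminal nitrogen to the methylene end. In the calculation, 4% into the stretch of the path in which the bonds change, the electronic energy at B3LYP-D3(BJ)/def2-SVP in the gas phase stands at 7.4 kcal/mol above the complex of the two partners; C1-C4 is 2.75 Å long (bond order 0.05), N8-C5 is 2.53 Å long (0.07).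

The next matter is the position of the saddle point. According to the computed path, the transition state lies at 51% of the stretch of the path in which the bonds change. By the criterion of bond change, judged by how far the bond changes have come, the transition state is central. As to the height, the optimised structures give a 20.2 kcal/mol barrier in electronic energy above the complex of the two partners at B3LYP-D3(BJ)/def2-SVP in the gas phase. A single-point evaluation on the same geometries yields a 23.0 kcal/mol barrier in electronic energy above the complex of the two partners at ωB97M-V/def2-TZVP//B3LYP-D3(BJ)/def2-SVP in the gas phase.

On the form of the profile, the path has a single stage. For the progress of the two new bonds, each is stated separately, and nothing beyond these two statements is claimed here. For the carbon-carbon contact, C1-C4 reaches half of its change at 58% of the stretch of the path in which the bonds change. For the nitrogen-carbon contact, N8-C5 reaches half of its change at 54% of that stretch.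

What remains is the product end of the stretch, where the same two contacts and the energy are to be inspected once again. There, 98% into the stretch of the path in which the bonds change, the electronic energy at B3LYP-D3(BJ)/def2-SVP in the gas phase stands at 6.1 kcal/mol below the complex of the two partners; C1-C4 is 1.71 Å long (bond order 0.87), N8-C5 is 1.55 Å long (0.95).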